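`[H]/N=[CH:7]\[N:8](C)[C:4](N)=[C:6](C)C`

The forecaster thought first of a migration: the carbon C7 with its imine nitrogen would leave N8 and settle on C6. The structures themselves say this much. In the reactant `[H]/N=[CH:7]\[N:8](C)[C:4](N)=[C:6](C)C`, C7 is bonded to N8, N8 carries a methyl group and is bonded to C4, and C4 bears an amino group and is doubly bonded to C6, which carries two methyl groups. In the product `[H]/N=[CH:7]\[C:6](C)(C)/[C:4](N)=[N:8]/C`, C7 stands on C6, which has become a quaternary carbon. The bond C6-C7 forms and N8-C7 breaks. As drawn, C4-C6 drops to a single bond and N8-C4 rises to a double bond. C7, N8, C4 and C6 are the reacting atoms, and they make up a ring of four atoms at the transition state.

From that ring the forecaster reasoned toward the barrier. It reasoned that a shift across four centres would be unfavourable as a purely pericyclic event, and it expected a polar and rather dissociative transition state. In the forecaster's view C6 would act as a carbon nucleophile toward C7, pushed by the nitrogen atoms on C4. The forecaster argued that the carbon-nitrogen bond would have to be stretched a long way while the new carbon-carbon bond would be only partly made, and it expected a high barrier on that ground. The forecaster reasoned that making and breaking happen at one migrating atom, so that the transition state should lie near the middle of the path. As to the distances, the forecaster expected both bonds to be strongly stretched at the saddle point. It thought that the forming bond would be the longer of the two, since carbon-carbon bonds were thought to be longer than carbon-nitrogen ones and C6 was pictured as approached late.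

The geometry comes before the energy. On the course of the reaction, the path has a single stage. The breaking bond starts as N8-C7 measuring 1.38 Å at the reactant end of the path, and the optimised saddle point has N8-C7 measuring 1.56 Å at the transition state. For this distance, the forecast of 1.95 Å for N8-C7 came out 0.39 Å too long. The other bond to ask about is the new one. The calculation finds C6-C7 measuring 1.92 Å, on the way to C6-C7 measuring 1.53 Å at the product end of the path. The blind forecast of 2.15 Å for C6-C7 at the transition state came out 0.23 Å too long.

How high is the climb to this four-membered arrangement? A convention is needed here: energies are given in electronic energy at M06-2X/def2-TZVP//B3LYP-D3(BJ)/def2-SVP in the gas phase, unless something else is named, and a barrier is counted from the minimum at the reactant end of the path. The computed path shows a 49.0 kcal/mol barrier in electronic energy above the minimum at the reactant end of the path at M06-2X/def2-TZVP//B3LYP-D3(BJ)/def2-SVP in the gas phase. On the height of that climb, the blind forecast of 36.0 kcal/mol for the barrier in electronic energy above the minimum at the reactant end of the path at M06-2X/def2-TZVP//B3LYP-D3(BJ)/def2-SVP in the gas phase came out 13.0 kcal/mol too low. The two ends of the path are separated by a -0.3 kcal/mol reaction energy in electronic energy between the minima at the two ends of the path at M06-2X/def2-TZVP//B3LYP-D3(BJ)/def2-SVP in the gas phase.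

What remains is where along the change in bonding the saddle point stands. Lengths alone do not say this, and bond orders are the quantity to consult; the charges are IAO charges and the bond orders are of Wiberg's kind, in the IAO basis, at B3LYP-D3(BJ)/def2-SVP. The saddle point has C6-C7 with a bond order of 0.53 at the transition state and N8-C7 with a bond order of 0.77. The two bonds of the ring that only change their order appear as N8-C4 with a bond order of 1.45 and C4-C6 with a bond order of 1.08. Set against the end points of the path, C6-C7 has made 55% of its change in bond order, and N8-C7 has made 33% of its change in bond order. Bond making thus runs ahead of bond breaking, contrary to the forecaster's guess of a rather dissociative transition state with the carbon-nitrogen bond stretched a long way. In the calculation, on average the two forming and breaking bonds stand at 44% of their change in bond order. Regarding the position of the saddle point, the blind forecast that the transition state would be central holds: the transition state is central.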